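Look at the board with me: `CC(=O)OC[C:5]([C-:2](C(F)(F)F)[N+:8](C)=[CH2:3])=[O:7]>>CC(=O)OC[C:5]1=[C:2](C(F)(F)F)[N:8](C)[CH2:3][O:7]1`. The step drawn here, read from left to right, is a ring closure of an acyl azomethine ylide to a 4-oxazoline. What sits on or next to the reacting atoms on the left? C2 carries a trifluoromethyl group and the formal negative charge. N8, right beside it, carries a methyl group and the formal positive charge, and a double bond joins it to C3, a methylene end. C5 is a carbonyl carbon with O7 as its oxygen, and it carries an acetoxymethyl group, whose ester group lies outside the reacting atoms. The left-hand molecule is neutral overall, with its two opposite charges on neighbouring atoms. And the molecule on the right? It has no formal charges at all, and you can count a ring of five atoms in it. Which bond is new there? C3-O7 forms, and it closes the ring. Which bonds are gone? Look for a pair of atoms joined on the left and apart on the right, and you find none. What you find are bonds redrawn. N8-C3 drops to a single bond. C5-O7 drops to a single bond as well. C2-C5 rises to a double bond, and that double bond stands inside the ring of the product.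

Each reaction energy is the difference between the reactant and the product, each at its lowest located minimum: what the product side has, less what the reactant side has; a single level serves throughout, B3LYP-D3(BJ)/def2-SVP in the gas phase, for geometries and harmonic frequencies too; the class is one in which one molecule becomes another. For this step the calculation gives a reaction energy of -8.6 kcal/mol in electronic energy and of -7.3 kcal/mol with zero-point energy: its correction is +1.3 kcal/mol. Zero-point energy is what vibrations hold even at absolute zero, and the correction is its change from the reactant side to the product side; as many molecules leave as entered, and what changes is how stiff the vibrations are. Over 17,607 computed steps of every class in which one molecule becomes another (up to 26 non-hydrogen atoms), the correction has a median of 0.0 kcal/mol, and four in five lie between -0.9 kcal/mol and +1.9 kcal/mol; so the rule by the count of molecules reads, for a step of no known class: its electronic reaction energy unchanged, with 1.9 kcal/mol as the margin. +1.1 kcal/mol is the median correction of 55 counted steps of this one class; four in five of them lie from +0.9 kcal/mol to +1.3 kcal/mol; this step lies at the upper end of that range. To estimate the reaction energy with zero-point energy of a further step of this class, add 1.1 kcal/mol to its electronic reaction energy and allow a margin of 0.2 kcal/mol, and at least four in five of the counted corrections lie that near the median; a margin here is on the correction alone, not on the reaction energy's own accuracy. On this step the rule by the count of molecules adds nothing: -8.6 kcal/mol against -7.3 kcal/mol computed, 1.3 kcal/mol apart, inside the count's margin of 1.9 kcal/mol. The class's rule on this step: -8.6 kcal/mol plus 1.1 kcal/mol gives -7.5 kcal/mol, which lies 0.2 kcal/mol from the computed -7.3 kcal/mol, inside the class's margin of 0.2 kcal/mol; here the class's rule comes nearer. With the geometries unchanged, a better level, ωB97M-V/def2-TZVP, gives this step an electronic reaction energy of -15.6 kcal/mol.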